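`CC[C:9]1=[C:4](C)[N:6](C)[C:8](=[O:7])[C:1]1=O`

An ethyl group sits on C9, a methyl group on C4 and another methyl group on N6 in the step as drawn: `CC[C:9]1=[C:4](C)[N:6](C)[C:8](=[O:7])[C:1]1=O>>CC[C:9](/[C:4](C)=[N:6]/C)=[C:1]=O.[C-:8]#[O+:7]`. As drawn, from left to right, this step is a loss of carbon monoxide from a pyrrole-2,3-dione to an imidoylketene. The left side is one molecule, a five-membered ring of four carbons and one nitrogen. Within it, C9 and C4 share a double bond, and C1 and C8 are neighbouring carbonyl carbons. C1 carries an oxygen with no label and is joined to C9, while C8 carries O7 and is joined to N6. Two bonds break, N6-C8 and C8-C1, and C8 is then bonded to O7 alone. That pair is the carbon monoxide on the right, drawn with a triple bond, a formal minus charge on C8 and a formal plus charge on O7. The other molecule on the right is an open chain with no ring. In it, C1-C9 rises to a double bond, N6-C4 rises to a double bond, and C9-C4 drops to a single bond. C1 now has two neighbours, C9 and its oxygen, and is double-bonded to both. N6 now has two neighbours, C4 and its methyl group. The drawing holds no new bond between atoms that were apart on the left. Only the level of the energy changes: the geometries are those of B3LYP-D3(BJ)/def2-SVP; all energies are electronic energies in the gas phase; reaction energies are differences between the separate, relaxed molecules of the two sides. The reaction energy of this step is 43.4 kcal/mol at B3LYP-D3(BJ)/def2-SVP, 33.2 kcal/mol at ωB97M-V/def2-TZVP: the reaction energy shifts by -10.2 kcal/mol. For this class (226 counted steps), the median shift is -10.5 kcal/mol, with eight of ten between -11.2 kcal/mol and -9.6 kcal/mol; this step is among those counted and lies inside that span. On a further step of the class, its reaction energy at B3LYP-D3(BJ)/def2-SVP less 10.5 kcal/mol stands for the one at ωB97M-V/def2-TZVP, allowing 0.9 kcal/mol (how far the span above reaches from its median); the margin tells how well the one level can stand in for the other in this class, not how accurate either is. For this step the rule yields 43.4 kcal/mol less 10.5 kcal/mol, that is 32.9 kcal/mol; at ωB97M-V/def2-TZVP the calculation gives 33.2 kcal/mol, a gap of 0.3 kcal/mol, inside the margin.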